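`F[C@H:6]([CH:7]=[CH2:2])[C@H:8](c1ccccc1)[CH:9]=[CH2:5]`

The bonds at stake are C2-C5 and C6-C8 in `F[C@H:6]([CH:7]=[CH2:2])[C@H:8](c1ccccc1)[CH:9]=[CH2:5]>>F/[CH:6]=[CH:7]\[CH2:2][CH2:5]/[CH:9]=[CH:8]/c1ccccc1`. C2-C5 forms between the two methylene ends, and C6-C8 breaks, which parts the carbon bearing fluorine from the carbon bearing the phenyl ring. The double bonds move in the same step: C2-C7 drops to a single bond, C9-C5 drops to a single bond, C7-C6 rises to a double bond and C8-C9 rises to a double bond. C6 and C8, neighbours in the reactant, stand at the two ends of a six-carbon chain in the product. The step drawn here, read from left to right, is a Cope rearrangement.

The calculation locates the saddle point and the minima on both sides at B3LYP-D3(BJ)/def2-SVP, and every other level in this discussion is a single point on those structures. At the saddle point the reacting atoms form a ring of six atoms, in a boat shape. How high is the barrier at the level of the geometry, and what number does each single-point level give for the same saddle point? What does each level give for the reaction energy, and by how much does each barrier differ from that of the geometry's own level?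

Unless something else is named, an energy here is an electronic energy at B3LYP-D3(BJ)/def2-SVP in the gas phase and a barrier is counted from the reactant at its lowest located minimum. The optimised saddle point carries a barrier that comes to 33.6 kcal/mol in electronic energy above the reactant at its lowest located minimum at B3LYP-D3(BJ)/def2-SVP in the gas phase. The first single point on these structures yields a barrier that comes to 43.6 kcal/mol in electronic energy above the reactant at its lowest located minimum at ωB97M-V/def2-TZVP//B3LYP-D3(BJ)/def2-SVP in the gas phase. The second yields a barrier that comes to 43.1 kcal/mol in electronic energy above the reactant at its lowest located minimum at ωB97X-D/6-311+G(d,p)//B3LYP-D3(BJ)/def2-SVP in the gas phase.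

Now the reaction energies. The passage to the open-chain product comes out with a reaction energy that comes to -6.7 kcal/mol in electronic energy between the reactant and the product, each at its lowest located minimum at B3LYP-D3(BJ)/def2-SVP in the gas phase. The first single point assigns it a reaction energy that comes to -3.6 kcal/mol in electronic energy between the reactant and the product, each at its lowest located minimum at ωB97M-V/def2-TZVP//B3LYP-D3(BJ)/def2-SVP in the gas phase. The second assigns it a reaction energy that comes to -4.3 kcal/mol in electronic energy between the reactant and the product, each at its lowest located minimum at ωB97X-D/6-311+G(d,p)//B3LYP-D3(BJ)/def2-SVP in the gas phase.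

That leaves the barrier differences, taken in the same order of levels, with the geometry's own level as reference. In electronic energy in the gas phase, the change from B3LYP-D3(BJ)/def2-SVP to ωB97M-V/def2-TZVP//B3LYP-D3(BJ)/def2-SVP raises the barrier, counted from the reactant at its lowest located minimum, by 10.0 kcal/mol. For the other single point, in electronic energy in the gas phase, the change from B3LYP-D3(BJ)/def2-SVP to ωB97X-D/6-311+G(d,p)//B3LYP-D3(BJ)/def2-SVP raises the barrier, counted from the reactant at its lowest located minimum, by 9.5 kcal/mol.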